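Question: how high is the barrier of the step `N#C[C-:2]([N+:8](C1CC1)=[CH2:7])[C:3](C1CC1)=[O:4]>>N#C[C:2]1=[C:3](C2CC2)[O:4][CH2:7][N:8]1C1CC1`, and what does that height depend on in the way it is counted?

Answer. Start with the drawing. C2 carries the formal negative charge and a cyano group, and it has two further neighbours. One is the carbonyl carbon C3, which bears a cyclopropyl group and the oxygen O4. The other is N8, which carries the formal positive charge and a second cyclopropyl group and is double-bonded to the methylene carbon C7. The chain O4, C3, C2, N8, C7 therefore has an oxygen at one end and a methylene carbon at the other.

As drawn, from left to right, this step is a ring closure of an acyl azomethine ylide to a 4-oxazoline.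

The new bond is C7-O4. C2-C3 rises to a double bond. N8-C7 drops to a single bond, and C3-O4 drops to a single bond. In the product, C7 stands as a methylene group between N8 and O4, and C2 keeps its cyano group. Each cyclopropyl group stays on its own atom. The product holds a five-membered ring.

Three questions are open. How high does the saddle point stand? From which starting point is that height taken? What becomes of the number on the same geometries at other levels?

Here the level is ωB97M-V/def2-TZVP//B3LYP-D3(BJ)/def2-SVP in the gas phase, energies are told in electronic energy and a barrier is measured from the reactant at its lowest located minimum, save where something else is named. For this closure the calculation gives a barrier of 7.9 kcal/mol in electronic energy above the reactant at its lowest located minimum at ωB97M-V/def2-TZVP//B3LYP-D3(BJ)/def2-SVP in the gas phase.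

A starting point of its own is the minimum that the path reaches on the reactant side. From that point the saddle lies at a barrier of 7.8 kcal/mol in electronic energy above the minimum at the reactant end of the path at ωB97M-V/def2-TZVP//B3LYP-D3(BJ)/def2-SVP in the gas phase.

Now the levels of theory. On the geometries optimised at B3LYP-D3(BJ)/def2-SVP, the saddle point's and those of the minima on both sides, the barrier in electronic energy above the reactant at its lowest located minimum in the gas phase comes to 9.7 kcal/mol at B3LYP-D3(BJ)/def2-SVP, 8.6 kcal/mol at PBE0-D3(BJ)/def2-SVP, 8.5 kcal/mol at PBE0-D3(BJ)/def2-TZVP, 8.8 kcal/mol at ωB97X-D/def2-TZVP and 7.9 kcal/mol at ωB97M-V/def2-TZVP.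

Each can be set against the level of the geometries. In the first pairing, from B3LYP-D3(BJ)/def2-SVP to PBE0-D3(BJ)/def2-SVP//B3LYP-D3(BJ)/def2-SVP the barrier, counted from the reactant at its lowest located minimum, falls by 1.1 kcal/mol; both barriers are in electronic energy in the gas phase. With the triple-zeta basis, from B3LYP-D3(BJ)/def2-SVP to PBE0-D3(BJ)/def2-TZVP//B3LYP-D3(BJ)/def2-SVP the barrier, counted from the reactant at its lowest located minimum, falls by 1.2 kcal/mol; both barriers are in electronic energy in the gas phase. For the remaining functional in this comparison, from B3LYP-D3(BJ)/def2-SVP to ωB97X-D/def2-TZVP//B3LYP-D3(BJ)/def2-SVP the barrier, counted from the reactant at its lowest located minimum, moves by 0.9 kcal/mol: the two values count as about the same; both barriers are in electronic energy in the gas phase.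

What does a continuum medium do to the barrier? Going from the gas phase to a conductor-like polarizable continuum model of acetonitrile at B3LYP-D3(BJ)/def2-SVP, in electronic energy, moves the barrier, counted from the reactant at its lowest located minimum, by 0.7 kcal/mol: the two values count as about the same. Next, going from the gas phase to the SMD (solvation model based on density) continuum model of acetonitrile at B3LYP-D3(BJ)/def2-SVP, in electronic energy, moves the barrier, counted from the reactant at its lowest located minimum, by 0.2 kcal/mol: the two values count as about the same. Then, going from the gas phase to a conductor-like polarizable continuum model of toluene at B3LYP-D3(BJ)/def2-SVP, in electronic energy, moves the barrier, counted from the reactant at its lowest located minimum, by 0.3 kcal/mol: the two values count as about the same. Last, going from the gas phase to the SMD (solvation model based on density) continuum model of toluene at B3LYP-D3(BJ)/def2-SVP, in electronic energy, moves the barrier, counted from the reactant at its lowest located minimum, by 0.0 kcal/mol: the two values count as about the same.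

Where does the step lead? The closure shows a reaction energy of -1.8 kcal/mol in electronic energy between the minima at the two ends of the path at B3LYP-D3(BJ)/def2-SVP in the gas phase. It also shows a reaction energy of -7.5 kcal/mol in electronic energy between the minima at the two ends of the path at ωB97M-V/def2-TZVP//B3LYP-D3(BJ)/def2-SVP in the gas phase.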